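`[CH2:6]=[S+:3][O-:8].C/[CH:9]=[CH:5]\c1cc(F)cc(F)c1>>C[C@@H:9]1[O:8][S:3][CH2:6][C@@H:5]1c1cc(F)cc(F)c1`

`[CH2:6]=[S+:3][O-:8].C/[CH:9]=[CH:5]\C(F)(F)F>>C[C@H:9]1[O:8][S:3][CH2:6][C@H:5]1C(F)(F)F`

The two reactions shown share their class: either one, taken from left to right as drawn, is a 1,3-dipolar cycloaddition of a sulfine (a thiocarbonyl oxide) to an alkene.

The single change between the two structures is the group on C5: the 3,5-difluorophenyl member carries a benzene ring bonded through one ring carbon, with fluorine on the two positions meta to that carbon, and the trifluoromethyl member carries a carbon with three fluorines. Left-hand side of each reaction: two separate molecules. One is the sulfine, with C6 double-bonded to S3, S3 singly bonded to O8, a formal plus on S3 and a formal minus on O8. The other is the alkene, with C5 double-bonded to C9. Right-hand side: one molecule with a five-membered ring, running O8, S3, C6, C5, C9 and back to O8, and no formal charges. For both members, two bonds are new on the right: C6-C5 forms and O8-C9 forms. C6-S3 drops to a single bond, and C5-C9 drops to a single bond. As drawn, no bond is lost outright. The changed group stands directly on C5, an atom whose bonds change: on the left at one end of the double bond, on the right on a ring carbon bonded to C6 and C9. Its fluorines lie further off.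

The four reaction energies are electronic energies, computed at B3LYP-D3(BJ)/def2-SVP; either member's reaction energy is a difference between the separate, relaxed molecules of the two sides: right-hand side less left-hand side; in the solvent model no structure is relaxed again: reactants and products stand as optimised in the gas phase; reaction energies are ranked with their signs, the more negative being the lower, and not ranked at 1.0 kcal/mol or less apart.

The 3,5-difluorophenyl member's reaction energy in the gas phase amounts to -46.5 kcal/mol, the trifluoromethyl member's to -48.4 kcal/mol: the trifluoromethyl member is lower in reaction energy by 1.9 kcal/mol.

The reaction energies in a conductor-like polarizable continuum model of acetonitrile are -43.9 kcal/mol (the 3,5-difluorophenyl member) and -45.3 kcal/mol (the trifluoromethyl member), so that the trifluoromethyl member lies 1.4 kcal/mol lower.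

The trifluoromethyl member's reaction energy less the 3,5-difluorophenyl member's equals the energy of an exchange on paper, in which the trifluoromethyl member's reaction runs forwards and the 3,5-difluorophenyl member's backwards.

Putting the conductor-like model of acetonitrile in place of the gas phase shifts the 3,5-difluorophenyl member's reaction energy by +2.6 kcal/mol and the trifluoromethyl member's by +3.1 kcal/mol; the difference between the two changes by 0.5 kcal/mol, from -1.9 kcal/mol to -1.4 kcal/mol.

For 480 pairs from 376 reactions of the class, signs aside, the median is 3.4 kcal/mol for a reaction energy's shift and 0.6 kcal/mol for a difference's change, and 1.1 kcal/mol bounds the change in eight pairs out of ten; a lower member is named in the gas phase in 374 pairs; in the conductor-like model of acetonitrile that member stays lower in 338, gives way in none, and the call is too close in 36; that count includes this pair.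

If a further pair from the class is to be judged, carry the difference in the gas phase over unchanged; eight times out of ten the difference in the conductor-like model of acetonitrile lies within 1.1 kcal/mol of that; the lower member stays the lower in 338 of 374 pairs that can be ranked; single reaction energies are shifted at least twice as much, 3.4 kcal/mol against 0.6 kcal/mol in the median; the counts compare one setting with the other and give no verdict on the continuum model.

This pair: a change of 0.5 kcal/mol in the difference, within the 1.1 kcal/mol that covers eight pairs in ten; the ranking is the same both times: the trifluoromethyl member lies lower in the gas phase and in the conductor-like model of acetonitrile.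

How often such an estimate holds was counted on some computed cases of the class; for further cases it may hold less often.

Oxidised sulfur needs a larger basis than def2-SVP. B3LYP-D3(BJ)/def2-SVP puts the gas-phase reaction energies too low: on the same geometries ωB97M-V/def2-TZVP gives -38.3 kcal/mol for the 3,5-difluorophenyl member and -38.5 kcal/mol for the trifluoromethyl member. By those values the two reaction energies are too close to rank. In acetonitrile, by the same solvent shifts as above, they become -35.7 kcal/mol for the 3,5-difluorophenyl member and -35.4 kcal/mol for the trifluoromethyl member, so there the two reaction energies are too close to rank.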